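I start from what the forecaster had. It could see the structures and the bonds that change. It could see the level and the medium. It could see no number of the calculation.

I write the step down: `COC(=O)[C:8](C(C)=O)=[N+:5]=[N-:9].C/[CH:7]=[CH:6]\C=O>>COC(=O)[C@@:8]1(C(C)=O)[N:5]=[N:9][C@H:7](C)[C@@H:6]1C=O`.

As drawn, from left to right, this step is a 1,3-dipolar cycloaddition of a diazo compound to an alkene.

Partner A is `COC(=O)[C:8](=[N+:5]=[N-:9])C(C)=O`, which bears N5, C8 and N9, and partner B is `C/[CH:7]=[CH:6]\C=O`, which bears C6 and C7.

I read the drawing next. C8 bears the ester group and the acetyl group. C6 bears the aldehyde group and C7 bears the methyl group. C8-C6 forms and N9-C7 forms. That closes a ring of five atoms: C8, N5, N9, C7 and C6. C6-C7 drops to a single bond, and so does C8-N5. All of that is drawing. I commit to nothing more from my own side.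

Now the forecaster's line of thought. The forecaster reasoned that both partners were electron-poor. It argued that the ester and the acetyl group would drain electron density from the dipole. It thought the aldehyde would have the same character on the alkene side. The forecaster concluded that two such partners would pair poorly in frontier terms. That poor pairing should push the barrier up.

The two new bonds came next. The forecaster judged C8 to be the larger, more polarizable end of the dipole. It thought N9 would be the weaker donor. It assumed the methyl group on C7 would add a cost at that end. The forecaster expected C8-C6 to be the shorter of the two forming bonds at the transition state. It expected the barrier and the exothermic ring closure to place the transition state midway along the path.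

I turn to the calculation and take the shape of the path. The path runs in one stage. The saddle point carries a single imaginary frequency of 491i cm-1.

Which frontier pairing has the narrower gap? The gap from the HOMO of partner B to the LUMO of partner A at B3LYP-D3(BJ)/def2-SVP, 4.6 eV, is smaller than the gap from the HOMO of partner A to the LUMO of partner B at B3LYP-D3(BJ)/def2-SVP, 5.5 eV.

The energies are next, and I fix their setting. The setting, unless another is named: electronic energy, ωB97M-V/def2-TZVP//B3LYP-D3(BJ)/def2-SVP, the gas phase, with a barrier measured from the complex of the two partners. The whole step comes to a -10.8 kcal/mol reaction energy at ωB97M-V/def2-TZVP//B3LYP-D3(BJ)/def2-SVP in the gas phase, in electronic energy, between the minima at the two ends of the path. For the climb, the calculation gives a 29.9 kcal/mol barrier at ωB97M-V/def2-TZVP//B3LYP-D3(BJ)/def2-SVP in the gas phase, in electronic energy, above the complex of the two partners. The blind forecast of 22.0 kcal/mol for the barrier in electronic energy above the complex of the two partners at ωB97M-V/def2-TZVP//B3LYP-D3(BJ)/def2-SVP in the gas phase was 7.9 kcal/mol too low.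

I go to the geometry of the saddle point, one bond at a time. The optimised structure has C8-C6 at 2.27 Å at the transition state. The forecast of 2.20 Å for C8-C6 was 0.07 Å too short, which counts as a hit. The second new bond stands with N9-C7 at 1.92 Å. The forecast of 2.42 Å for N9-C7 was 0.50 Å too long. The guess that C8-C6 would be the shorter forming bond does not hold: N9-C7 is the shorter. The finished ring has C8-C6 at 1.55 Å at the product end of the path and N9-C7 at 1.48 Å.

Lengths alone leave me short, so I fix one convention before going on. By bond order is meant the Wiberg bond order in the IAO basis, by charge the IAO charge, at B3LYP-D3(BJ)/def2-SVP. The bond order of C8-C6 at the transition state, 0.33, is smaller than that of N9-C7, 0.51. The bonds of the original skeleton show a C8-N5 bond order of 1.20 at the transition state, a C6-C7 bond order of 1.34 and an N5-N9 bond order of 2.20.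

Now the motion across the saddle point. Of the stretching of the two forming bonds in the imaginary mode, C8-C6 makes up 39%. The pair of forming bonds has a synchronicity of 0.80 at the transition state.

How far has each bond come? C8-C6 has covered 35% of the way to its product bond order at the transition state. N9-C7 has covered 52% of the way to its product bond order. The two forming bonds have made 43% of their change in bond order on average.

The blind forecast that the transition state would be central holds: the saddle point is central.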